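In `CCC[C:5](=O)[O:1]/[C:2](C)=[CH:3]\[C:4](C(F)(F)F)=[O:7]>>CCC[C:5](=O)[O:7]/[C:4](C(F)(F)F)=[CH:3]\[C:2](C)=[O:1]`, O7-C5 forms and O1-C5 breaks. As drawn, from left to right, this step is a 1,5-shift of an acyl group between the two oxygens of an enol ester of a 1,3-dicarbonyl compound.

What is the reactant? It is an open chain with five reacting atoms in a row: O1, C2, C3, C4 and O7. O1 is the ester oxygen of a butanoyl group, whose carbonyl carbon is C5. C5 also bears a propyl chain and a carbonyl oxygen without a label. C2 bears O1 and a methyl group and is doubly bonded to C3. C3 bears one hydrogen and is singly bonded to C4. C4 bears a trifluoromethyl group and is doubly bonded to O7, the oxygen of a ketone. As drawn, O1 and C4 stand on the same side of the C3-C2 double bond.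

What happens at the acyl carbon? O1-C5 breaks and O7-C5 forms. C5 keeps its propyl chain and its carbonyl oxygen on both sides of the arrow.

What happens along the chain between O1 and O7? C3-C2 drops to a single bond and C4-C3 rises to a double bond. C2-O1 rises to a double bond and O7-C4 drops to a single bond. The methyl group, the trifluoromethyl group and the hydrogen on C3 stay on their carbons.

What is new in the product? O7 is now the ester oxygen, and it links C5 to C4, the carbon with the trifluoromethyl group. C2, the carbon with the methyl group, is now the ketone carbon, with O1 as its carbonyl oxygen. As drawn, O7 and C2 stand on the same side of the C4-C3 double bond. Reactant and product are isomers.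

B3LYP-D3(BJ)/def2-SVP, gas phase, for energies, geometries and harmonic frequencies alike; in this class one molecule passes through the saddle point, and both barriers count from the reactant at its lowest located minimum. Added here is the change in zero-point energy, the energy that a molecule's vibrations keep even at absolute zero. This reaction's barrier: 13.5 kcal/mol in electronic energy, 12.9 kcal/mol with zero-point energy; the correction is -0.6 kcal/mol. Four in five of 213 counted reactions of the class show a correction from -0.9 kcal/mol to -0.3 kcal/mol, median -0.5 kcal/mol. For a further reaction of the class: its electronic barrier less 0.5 kcal/mol, margin 0.4 kcal/mol: enough in at least four of five counted reactions. For this reaction the median correction gives 13.0 kcal/mol, the computed barrier 12.9 kcal/mol: a gap of 0.1 kcal/mol, inside the margin.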